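`[BH3-:9][NH3+:7].C[C@H](c1ccc(Br)cc1)[CH:1]=[O:4]>>[BH2:9][NH2:7].C[C@H](c1ccc(Br)cc1)[CH2:1][OH:4]`

`[BH3-:9][NH3+:7].C[C@@H](c1ccccn1)[CH:1]=[O:4]>>[BH2:9][NH2:7].C[C@@H](c1ccccn1)[CH2:1][OH:4]`

Taken from left to right as drawn, the one reaction is a transfer of two hydrogens from an amine borane to a carbonyl group and so is the other.

Same in both: the left-hand side holds the amine borane, with H9 on B9 and H7 on N7, and an aldehyde whose carbonyl group is C1 and O4. The reaction drawn on top is the 4-bromophenyl member, the one beneath it the 2-pyridyl member. On the right-hand side of each stand a neutral molecule of boron and nitrogen, lacking H9 and H7, and a primary alcohol. The right-hand side has two bonds that the left-hand side lacks: H9-C1 forms and H7-O4 forms. Two bonds are gone: B9-H9 breaks and H7-N7 breaks. C1-O4 drops to a single bond. The formal charges on B9 and N7 are gone too.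

The changed group is the ring: 4-bromophenyl in the one member, 2-pyridyl in the other. It sits on no atom whose bonds change. On both sides its attachment carbon, which also carries the methyl group, is the neighbour of C1. In the 4-bromophenyl member the bromine stands on the ring carbon opposite the attachment point; in the 2-pyridyl member the ring nitrogen stands next to the attachment point.

Both reaction energies are defined alike: the difference between the separate, relaxed molecules of the two sides, with the left-hand side subtracted; the structures of reactants and products were optimised once, at B3LYP-D3(BJ)/def2-SVP, and both levels use them; lower means more negative or less positive, and a lower member is named only where the two differ by more than 1.0 kcal/mol; what is compared throughout is the electronic reaction energy in the gas phase.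

The 4-bromophenyl member has a reaction energy of -22.6 kcal/mol at B3LYP-D3(BJ)/def2-SVP, the 2-pyridyl member one of -26.8 kcal/mol: a difference of 4.2 kcal/mol, and the 2-pyridyl member lies lower.

At B3LYP-D3(BJ)/def2-TZVP the reaction energy of the 4-bromophenyl member is -23.2 kcal/mol and that of the 2-pyridyl member -26.1 kcal/mol, so that the 2-pyridyl member lies 2.9 kcal/mol lower.

Run the 2-pyridyl member's reaction forwards and the 4-bromophenyl member's backwards, on paper: the energy of that exchange is the 2-pyridyl member's reaction energy less the 4-bromophenyl member's.

As the level changes, the 4-bromophenyl member's reaction energy shifts by -0.6 kcal/mol, the 2-pyridyl member's by +0.7 kcal/mol: the difference goes from -4.2 kcal/mol to -2.9 kcal/mol, a change of 1.3 kcal/mol.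

In this class, where 271 pairs of 249 reactions are counted, 0.4 kcal/mol is the median size of a difference's change, 0.5 kcal/mol that of a reaction energy's shift; in eight pairs out of ten the change is 1.0 kcal/mol or less; a lower member is named at B3LYP-D3(BJ)/def2-SVP in 198 pairs; at B3LYP-D3(BJ)/def2-TZVP that member stays lower in 187, gives way in none, and the call is too close in 11; this pair is part of that count.

For one more pair from the class, take the difference as it stands at B3LYP-D3(BJ)/def2-SVP and use that value at B3LYP-D3(BJ)/def2-TZVP: eight pairs out of ten stay within 1.0 kcal/mol; in 187 of the 198 ranked pairs the lower member stays the same; single reaction energies are shifted more, but less than twice as much: 0.5 kcal/mol against 0.4 kcal/mol in the median; whether either level is right in itself, these counts do not say.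

In this pair the difference changes by 1.3 kcal/mol, outside the rule's 1.0 kcal/mol; the 2-pyridyl member stays the lower member, at B3LYP-D3(BJ)/def2-SVP and at B3LYP-D3(BJ)/def2-TZVP.

How often such an estimate holds was counted on some computed cases of the class; for further cases it may hold less often.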